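Let us put the step on the board: `CCC(=O)[C:4]#[N+:1][S-:3].C[C:7](C)=[N:2]C(F)(F)F>>CCC(=O)[C:4]1=[N:1][S:3][N:2](C(F)(F)F)[C:7]1(C)C`. Two bonds have to form, C4-C7 and S3-N2. C7-N2 drops to a single bond, and C4-N1, drawn triple on the left, stands double on the right. Reading the drawing, S3 carries the formal negative charge and N1 the formal positive one. C4 bears the propanoyl group, C7 its two methyl groups and N2 the trifluoromethyl group. In the product, C4, N1, S3, N2 and C7 make up a five-membered ring.

As drawn, from left to right, this step is a 1,3-dipolar cycloaddition of a nitrile sulfide to an imine. This way round is one of two ways in which these two partners could add; calculation alone does not settle which way such partners take in an experiment.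

Our saddle point and the minima on both sides come from optimisation at B3LYP-D3(BJ)/def2-SVP in the gas phase, and every other level here is a single point on those structures. Two questions stand on the board. How high is the barrier at the geometry's own level? And what do the other levels give for this one saddle point?

For our numbers, what follows is electronic energy at B3LYP-D3(BJ)/def2-SVP in the gas phase, with each barrier counted from the separated molecules, wherever nothing else is named. The optimisation leaves us with a 9.8 kcal/mol barrier above the separated molecules, in electronic energy at B3LYP-D3(BJ)/def2-SVP in the gas phase. Our first single point gives a 21.6 kcal/mol barrier above the separated molecules, in electronic energy at B3LYP/6-31G(d)//B3LYP-D3(BJ)/def2-SVP in the gas phase. The second single point gives an 18.4 kcal/mol barrier above the separated molecules, in electronic energy at ωB97X-D/def2-TZVP//B3LYP-D3(BJ)/def2-SVP in the gas phase.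

Now we turn to the other end of the step, the product against the two starting molecules. The optimised minima give a -28.1 kcal/mol reaction energy between the separate, relaxed molecules of the two sides, in electronic energy at B3LYP-D3(BJ)/def2-SVP in the gas phase. The first single point comes out at a -16.3 kcal/mol reaction energy between the separate, relaxed molecules of the two sides, in electronic energy at B3LYP/6-31G(d)//B3LYP-D3(BJ)/def2-SVP in the gas phase. With the second we write down a -31.1 kcal/mol reaction energy between the separate, relaxed molecules of the two sides, in electronic energy at ωB97X-D/def2-TZVP//B3LYP-D3(BJ)/def2-SVP in the gas phase.

Back to the barrier, taking the levels in the same order. How far does each single point stand from the geometry's own level? From B3LYP-D3(BJ)/def2-SVP to B3LYP/6-31G(d)//B3LYP-D3(BJ)/def2-SVP the barrier, counted from the separated molecules, rises by 11.8 kcal/mol; both barriers are in electronic energy in the gas phase. For the second single point, from B3LYP-D3(BJ)/def2-SVP to ωB97X-D/def2-TZVP//B3LYP-D3(BJ)/def2-SVP the barrier, counted from the separated molecules, rises by 8.6 kcal/mol; both barriers are in electronic energy in the gas phase.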